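Problem. Consider the loss of methane in `C[C:1]1([CH3:3])C/[C:4]1=[C:8](\O)[NH2:6]>>[H]/[N:6]=[C:8](\O)[C:4]1=[C:1](C)C1.[CH4:3]`. How high is the barrier above the reactant, and where between the two sides does the transition state lie? The answer is wanted in the following convention. Bond orders (Wiberg, IAO basis) and IAO charges are ours, at B3LYP-D3(BJ)/def2-SVP on the geometries of the RGD1 data set. The saddle point and the energies are that set's own: electronic energies at B3LYP-D3/TZVP in the gas phase, each side as the set optimised it, each molecule on its own. The set assigned the saddle point to this reaction with a trained classifier, and it reports no path followed from it at a DFT level.

Solution. In the reactant, C1 is a ring carbon of a cyclopropane and carries the methyl carbon C3. Its ring neighbour C4 is doubly bonded to C8 outside the ring, and C8 bears a hydroxy group and the amino nitrogen N6 with H6. In the products, methane holds C3 and H6, so C3-H6 forms while N6-H6 breaks and C1-C3 breaks. As drawn, C8-N6 rises to a double bond, C8-C4 drops to a single bond, and C1-C4 rises to a double bond inside the ring. The reacting atoms H6, N6, C8, C4, C1 and C3 form a ring of six atoms at the transition state.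

The forecaster reasoned that an unpolarised bond from a saturated carbon to a methyl group should be costly to break. It reasoned that the bond from nitrogen to hydrogen should be strong as well, and that the cyclopropene product would burden the transition state. The forecaster expected the hydrogen to sit closer to nitrogen than to the methyl carbon, since it thought that the nitrogen would keep a substantial grip on it.

For the climb the calculation gives a 76.3 kcal/mol barrier above the reactant. On the barrier: the blind forecast of 65.0 kcal/mol for the barrier was 11.3 kcal/mol too low. The balance between the two sides comes out as a reaction energy of 16.2 kcal/mol. The back reaction has a reverse barrier above the separate products that comes to 60.1 kcal/mol.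

For the geometry, the calculation places 1.50 Å for C3-H6 and 1.23 Å for N6-H6 and 2.32 Å for C1-C3 at the transition state. On the forming bond: the forecast of 1.45 Å for C3-H6 was 0.05 Å too short, which counts as a hit. On the breaking bond to nitrogen: the forecast of 1.30 Å for N6-H6 was 0.07 Å too long, which counts as a hit.

On how far each bond has changed: C1-C3 has made 65% of its change in bond order, and N6-H6 has made 42% of its change in bond order. For the new bond, C3-H6 has made 38% of its change in bond order. As to position, on average the three forming and breaking bonds stand at 48% of their change in bond order, and the saddle point is central.

In short: a barrier of 76.3 kcal/mol above the reactant at B3LYP-D3/TZVP; a central transition state.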